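Exam question: what happens, bond by bond, along the path of the step `C[Si](C)(C)C[C:9]1=[C:6](C#N)[C@@H:1]2O[C@H:3]1[CH:7]=[CH:4]2>>C[Si](C)(C)C[C:9]#[C:6]C#N.o1[cH:1][cH:4][cH:7][cH:3]1`, and how high is its barrier?

On the left, C6 carries the cyano group and C9 carries the trimethylsilylmethyl group, a methylene that links C9 to a silicon with three methyl groups. C6 and C9 are joined by a double bond. C6 is bonded to C1, and C9 is bonded to C3. C1 and C3 each carry one hydrogen and are bridged by the oxygen. They are also linked through the second double bond, the one between C4 and C7, with C4 on C1 and C7 on C3. On the right, C6 and C9 are joined by a triple bond, and the cyano group is still on C6. C1, C4, C7, C3 and the oxygen make up furan. Two bonds break, C1-C6 and C3-C9.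

The step drawn here, read from left to right, is a retro-Diels-Alder loss of an alkyne from a 7-oxanorbornadiene to a furan.

The forecaster reasoned that forming furan and an alkyne conjugated with the cyano group should help the step along. It reasoned that the loss of two sigma bonds for two pi bonds should still cost energy. The forecaster argued that the cyano group on C6 would take up developing radical or anionic character, so C1-C6 should lengthen first. C3-C9 was expected to lag and to loosen only once the cyano-bearing end had given way. One concerted event with a single transition state and no intermediate was expected. The forecaster judged the step roughly balanced in energy, so it expected a central transition state.

The level is B3LYP-D3(BJ)/def2-SVP in the gas phase and the energies are given in electronic energy, unless something else is named; a barrier is counted from the minimum at the reactant end of the path. By bond order is meant the Wiberg bond order in the IAO basis, by charge the IAO charge.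

Where does the transition state lie? The transition state comes at 50% of the stretch of the path in which the bonds change. At that place the bonds to inspect are C1-C6 and C3-C9: 50% into the stretch of the path in which the bonds change, the electronic energy at B3LYP-D3(BJ)/def2-SVP in the gas phase stands at 33.0 kcal/mol above the minimum at the reactant end of the path; C1-C6 is 2.27 Å long (bond order 0.31), C3-C9 is 2.03 Å long (0.45). The blind forecast that the transition state would be central holds: the two breaking bonds have made 60% of their change in bond order at the transition state, on average: by that measure (under 40% early, over 60% late) it is central; where it lies on the way, in per cent of the stretch, is another measure.

How high is the barrier? The calculation arrives at a 40.2 kcal/mol barrier in electronic energy above the minimum at the reactant end of the path at ωB97M-V/def2-TZVP//B3LYP-D3(BJ)/def2-SVP in the gas phase. The path's own profile shows a 33.0 kcal/mol barrier in electronic energy above the minimum at the reactant end of the path at B3LYP-D3(BJ)/def2-SVP in the gas phase. The blind forecast of 28.0 kcal/mol for the barrier in electronic energy above the minimum at the reactant end of the path at B3LYP-D3(BJ)/def2-SVP in the gas phase lies 5.0 kcal/mol under the calculated value.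

Do C1-C6 and C3-C9 change together or one after the other? The blind forecast that C1-C6 would change before C3-C9 along the path has the numbers leaning in its favour: they put C1-C6 ahead at the transition state, though not by enough on every measure for a firm call. As for the shape of the path, the forecast that the path would run in one stage holds: along the path the bonds change in one stage.

Then look once more at C1-C6 and C3-C9: 97% into the stretch of the path in which the bonds change, the electronic energy at B3LYP-D3(BJ)/def2-SVP in the gas phase stands at 19.3 kcal/mol above the minimum at the reactant end of the path; C1-C6 is 2.70 Å long (bond order 0.04), C3-C9 is 2.58 Å long (0.07). At 97% of that stretch the path is not yet at its end: the energy there lies 12.4 kcal/mol above the minimum at the product end of the path. The calculation finds a reaction energy in electronic energy between the minima at the two ends of the path at B3LYP-D3(BJ)/def2-SVP in the gas phase that comes to 6.9 kcal/mol. At this level and between these minima, the step lies further uphill than the rough balance that the forecaster expected.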